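`CC[n:4]1[n:1][c:5](-c2ccc(OC)cc2)[o:6][c:7]1=O`

The labels N1, N4, C5, O6 and C7 name the atoms at which bonds have to be made and broken in `CC[n:4]1[n:1][c:5](-c2ccc(OC)cc2)[o:6][c:7]1=O>>CC[N-:4][N+:1]#[C:5]c1ccc(OC)cc1.O=[C:7]=[O:6]`. As drawn, from left to right, this step is a loss of carbon dioxide from a 1,3,4-oxadiazol-2(3H)-one to a nitrile imine.

The left side is one neutral molecule, `CC[n:4]1[n:1][c:5](-c2ccc(OC)cc2)[o:6][c:7]1=O`, built on a five-membered ring. Within that ring N4 is bonded to N1 and C7, N1 is joined to C5 by a double bond, and O6 links C5 to C7. Three substituents stand on the ring. N4 bears an ethyl group, C5 bears a phenyl ring with a methoxy group para to the ring carbon attached to C5, and C7 bears a carbonyl oxygen that carries no label.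

The right side holds two molecules. One is the nitrile imine `CC[N-:4][N+:1]#[C:5]c1ccc(OC)cc1`, an open chain in which C5 is triple-bonded to N1 and N1 is singly bonded to N4. Its formal charges are plus on N1 and minus on N4, and they cancel, leaving the molecule neutral. The other is carbon dioxide, `O=[C:7]=[O:6]`, in which C7 has a double bond to O6 and another to the unlabelled oxygen.

Two bonds break, C5-O6 and N4-C7. Both belong to the ring, so the ring opens at two places and falls into two fragments. No bond joins two atoms that stood unbonded on the left. The new bonding lies between atoms already joined: C5-N1 rises to a triple bond, and C7-O6 rises to a double bond.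

The energies are electronic, in the gas phase; a reaction energy is the difference between the separate, relaxed molecules of the two sides; the geometries come from B3LYP-D3(BJ)/def2-SVP and stay the same at both levels. From B3LYP-D3(BJ)/def2-SVP to ωB97M-V/def2-TZVP this step's reaction energy goes from 50.1 kcal/mol to 53.4 kcal/mol, a shift of +3.3 kcal/mol. In this class, with 111 steps counted, the shift has a median of +4.0 kcal/mol, eight of ten from +3.3 kcal/mol to +4.9 kcal/mol; this step is among those counted and lies at the lower end of that span. For a further step of this class, the estimate of the reaction energy at ωB97M-V/def2-TZVP is the value at B3LYP-D3(BJ)/def2-SVP plus 4.0 kcal/mol, give or take 0.9 kcal/mol, as far as that span reaches from the median; it is the shift's spread that the margin measures: how near either level comes to the true value is another matter. On this step: 50.1 kcal/mol plus 4.0 kcal/mol gives 54.1 kcal/mol; the value computed at ωB97M-V/def2-TZVP is 53.4 kcal/mol; the difference, 0.7 kcal/mol, is inside the margin.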